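`[CH:7]#[N+:1][S-:8].C[C:9](C)=[CH:2]c1ccccc1Cl`

On C9 sit two methyl groups. On C2 sit one hydrogen and a ring, and that ring is all that differs among the five members. The partner is the same small molecule each time, `[CH:7]#[N+:1][S-:8]`, with hydrogen on C7, nitrogen N1 in the middle and sulfur S8 at the other end. The 2-chlorophenyl member serves as the model: `[CH:7]#[N+:1][S-:8].C[C:9](C)=[CH:2]c1ccccc1Cl>>C[C:9]1(C)[S:8][N:1]=[CH:7][C@@H:2]1c1ccccc1Cl`. C7-C2 forms and S8-C9 forms. C2-C9 drops to a single bond, and C7-N1, drawn triple in the reactant, is drawn double in the product. The product holds a five-membered ring of one sulfur, one nitrogen and three carbons.

What differs, and where does it sit? Each varied ring is bonded directly to C2 through a ring carbon. Two are six-membered carbon rings carrying halogen. The 2-chlorophenyl ring of `CC(C)=Cc1ccccc1Cl` has one chlorine on the carbon next to the point of attachment, and the pentafluorophenyl ring of `CC(C)=Cc1c(F)c(F)c(F)c(F)c1F` has fluorine on all five free positions. Two are six-membered rings with one nitrogen. The 4-pyridyl ring of `CC(C)=Cc1ccncc1` has it opposite the point of attachment, and the 3-pyridyl ring of `CC(C)=Cc1cccnc1` has one carbon between the two. The oxazol-2-yl ring of `CC(C)=Cc1ncco1` is a five-membered ring attached at the carbon between its oxygen and its nitrogen.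

What order of barriers might the structures alone suggest? The forecaster reasoned that a ring pulling electrons would lower the barrier. The forecaster expected that the pentafluorophenyl ring would give the lowest barrier because it would be the strongest electron sink of the set. The forecaster expected that the 4-pyridyl ring would come next because its para nitrogen would pull strongly. The forecaster judged that the oxazol-2-yl ring would stand third because its pull as a five-membered ring would be somewhat weaker. The forecaster expected that the 3-pyridyl ring would sit above that because it would pull mainly inductively. The forecaster expected that the 2-chlorophenyl ring would give the highest barrier because it would pull least and its ortho chlorine would twist it out of conjugation.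

How high are the barriers in the calculation? Energies are given in electronic energy at ωB97M-V/def2-TZVP//B3LYP-D3(BJ)/def2-SVP in the gas phase, unless something else is named, and a barrier is counted from the separated molecules. The blind forecast that the barriers would rise in the order the pentafluorophenyl member, the 4-pyridyl member, the oxazol-2-yl member, the 3-pyridyl member and the 2-chlorophenyl member does not hold: in rising order of the barrier in electronic energy above the separated molecules at ωB97M-V/def2-TZVP//B3LYP-D3(BJ)/def2-SVP in the gas phase: the 2-chlorophenyl member, 9.8 kcal/mol, and the 3-pyridyl member, 10.0 kcal/mol, and the 4-pyridyl member, 10.0 kcal/mol, about the same; the oxazol-2-yl member, 11.1 kcal/mol, and the pentafluorophenyl member, 11.6 kcal/mol, about the same. The calculation gives a range of 1.8 kcal/mol between the lowest and the highest value of the barrier in electronic energy above the separated molecules at ωB97M-V/def2-TZVP//B3LYP-D3(BJ)/def2-SVP in the gas phase in the series.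

Which other quantity moves with the barrier from member to member? One candidate is the gap S8-C9 at the transition state. The optimised structures have S8-C9 at 2.87 Å at the transition state of the 2-chlorophenyl member, S8-C9 at 2.84 Å at the transition state of the 4-pyridyl member and S8-C9 at 2.77 Å at the transition state of the oxazol-2-yl member. The remaining two have S8-C9 at 2.83 Å at the transition state of the pentafluorophenyl member and S8-C9 at 2.86 Å at the transition state of the 3-pyridyl member. Does this distance go along with the barrier?

Among the five members, in every pair that differs in both, the lower barrier in electronic energy above the separated molecules at ωB97M-V/def2-TZVP//B3LYP-D3(BJ)/def2-SVP in the gas phase goes with the longer S8-C9 distance at the transition state; in two further pairs the barrier differs though that distance does not.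

Next, the two new bonds. Charges are IAO charges and bond orders are Wiberg bond orders in the IAO basis, at B3LYP-D3(BJ)/def2-SVP. The transition state is early in all five members. Take the pair in the oxazol-2-yl member. C7-C2 stands at 31% of its change in bond order at the transition state of the oxazol-2-yl member, and S8-C9 stands at 28% of its change in bond order. C7-C2 and S8-C9 are about equally far along at the transition state of the oxazol-2-yl member. Then the pentafluorophenyl member. C7-C2 stands at 29% of its change in bond order at the transition state of the pentafluorophenyl member, and S8-C9 stands at 25% of its change in bond order. At the transition state of the pentafluorophenyl member, C7-C2 and S8-C9 are about equally far along.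

The charge on S8 at the transition state comes next. The calculation places -0.04 e on S8 at the transition state of the 2-chlorophenyl member, -0.03 e on S8 at the transition state of the 3-pyridyl member and -0.02 e on S8 at the transition state of the 4-pyridyl member. Beside these stand 0.00 e on S8 at the transition state of the pentafluorophenyl member and 0.00 e on S8 at the transition state of the oxazol-2-yl member. Does this charge go along with the barrier?

Among the five members, in every pair that differs in both, the lower barrier in electronic energy above the separated molecules at ωB97M-V/def2-TZVP//B3LYP-D3(BJ)/def2-SVP in the gas phase goes with the more negative charge on S8 at the transition state; in two further pairs the barrier differs though that charge does not.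

Last come the reaction energies. Ring closure carries a reaction energy for the 2-chlorophenyl member of -52.2 kcal/mol in electronic energy between the separate, relaxed molecules of the two sides at ωB97M-V/def2-TZVP//B3LYP-D3(BJ)/def2-SVP in the gas phase. Beside it stands a reaction energy for the 4-pyridyl member of -51.1 kcal/mol in electronic energy between the separate, relaxed molecules of the two sides at ωB97M-V/def2-TZVP//B3LYP-D3(BJ)/def2-SVP in the gas phase. The calculation then has a reaction energy for the oxazol-2-yl member of -49.1 kcal/mol in electronic energy between the separate, relaxed molecules of the two sides at ωB97M-V/def2-TZVP//B3LYP-D3(BJ)/def2-SVP in the gas phase. Next comes a reaction energy for the pentafluorophenyl member of -49.6 kcal/mol in electronic energy between the separate, relaxed molecules of the two sides at ωB97M-V/def2-TZVP//B3LYP-D3(BJ)/def2-SVP in the gas phase. There is also a reaction energy for the 3-pyridyl member of -51.8 kcal/mol in electronic energy between the separate, relaxed molecules of the two sides at ωB97M-V/def2-TZVP//B3LYP-D3(BJ)/def2-SVP in the gas phase. Does the reaction energy go along with the barrier?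

Among the five members, in every pair that differs in both, the lower barrier in electronic energy above the separated molecules at ωB97M-V/def2-TZVP//B3LYP-D3(BJ)/def2-SVP in the gas phase goes with the lower reaction energy between the separate, relaxed molecules of the two sides.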